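Notes to self on the cycloaddition of `C=C/C=C/OC` with `C#CC#N`. Start with what the drawings show. In the diene `CO/[CH:5]=[CH:8]/[CH:6]=[CH2:9]` the methoxy group sits on C5, one end of the four-carbon chain; the other end, C9, is a plain methylene carbon, and C8 and C6 lie between them. In the alkyne `N#C[C:1]#[CH:4]` the cyano group sits on C1, while C4 carries only a hydrogen.

The product `CO[C@H:5]1[CH:8]=[CH:6][CH2:9][CH:4]=[C:1]1C#N` tells which ends meet. C5-C1 forms, and this puts the carbon with the methoxy group next to the carbon with the cyano group. C9-C4 forms as well, joining the two unsubstituted ends. Inside the diene, C9-C6 drops to a single bond and C8-C5 drops to a single bond, while C6-C8 rises to a double bond. The alkyne bond C4-C1 is left as a double bond in the product. At the saddle point the reacting atoms form a ring of six atoms.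

The saddle point and the minima on both sides were optimised at B3LYP-D3(BJ)/def2-SVP in the gas phase; each other level is a single point on those geometries.

Questions to keep open while reading on. How high is the barrier? How far does the number differ when the level is changed? What does the reaction energy come to at each level?

Convention before any energy: what follows is electronic energy at B3LYP-D3(BJ)/def2-SVP in the gas phase wherever nothing else is named, with each barrier counted from the separated molecules.

Shifts come before the barriers, the other basis set under the same functional and then the other functional. For the change of basis set, going from B3LYP-D3(BJ)/def2-SVP to B3LYP-D3(BJ)/6-31G(d)//B3LYP-D3(BJ)/def2-SVP, in electronic energy in the gas phase, lowers the barrier, counted from the separated molecules, by 1.1 kcal/mol. For the other functional with its own basis set, going from B3LYP-D3(BJ)/def2-SVP to PBE0-D3(BJ)/def2-TZVP//B3LYP-D3(BJ)/def2-SVP, in electronic energy in the gas phase, moves the barrier, counted from the separated molecules, by 0.7 kcal/mol, which counts as about the same.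

Now the barriers themselves: the barrier in electronic energy above the separated molecules in the gas phase, always with the saddle point and the minima on both sides as optimised at B3LYP-D3(BJ)/def2-SVP, comes to 9.2 kcal/mol at B3LYP-D3(BJ)/def2-SVP, 8.1 kcal/mol at B3LYP-D3(BJ)/6-31G(d) and 9.9 kcal/mol at PBE0-D3(BJ)/def2-TZVP.

Reaction energies, same order of levels. The geometry's own level yields a reaction energy in electronic energy between the separate, relaxed molecules of the two sides at B3LYP-D3(BJ)/def2-SVP in the gas phase that comes to -61.3 kcal/mol. The second level has a reaction energy in electronic energy between the separate, relaxed molecules of the two sides at B3LYP-D3(BJ)/6-31G(d)//B3LYP-D3(BJ)/def2-SVP in the gas phase that comes to -62.8 kcal/mol. For the third level the calculation finds a reaction energy in electronic energy between the separate, relaxed molecules of the two sides at PBE0-D3(BJ)/def2-TZVP//B3LYP-D3(BJ)/def2-SVP in the gas phase that comes to -66.0 kcal/mol. Outside that comparison, ωB97M-V/def2-TZVP, which benchmarks usually find more accurate, gives this step a barrier of 17.0 kcal/mol on the same geometries.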